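The bonds to be made run between the ends of `c1ccc([N-:7][N+:3]#[CH:9])cc1` and those of `O=[N+]([O-])[CH:8]=[CH2:6]`: C9 and N7 on the one side, C6 and C8 on the other. Does anything have to break outright? Nothing does. Two bonds form, C6-C8, drawn double, drops to a single bond, and C9-N3, drawn triple, is drawn double in the product.

Now look at what each end carries. C9 holds one hydrogen and is triply bonded to N3, which bears the positive charge. N7 bears the negative charge and the phenyl group. C8 bears the nitro group, and C6 is the methylene end. Think of C9, N3 and N7 as a chain of three atoms and of C6 and C8 as a pair. When each end of the chain bonds to one atom of the pair, a ring of five atoms closes, and N3 stays in the middle of the chain with no new bond of its own.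

Which end goes to which? That is the whole fork, and there are two ways to pair the atoms. On the substituted carbon at nitrogen path, C9-C6 and N7-C8 are the new bonds, and you arrive at `O=[N+]([O-])[C@@H:8]1[CH2:6][CH:9]=[N:3][N:7]1c1ccccc1`, where C8 is bonded to N7. On the substituted carbon at carbon path, C9-C8 and N7-C6 are the new bonds, and you arrive at `O=[N+]([O-])[C@@H:8]1[CH:9]=[N:3][N:7](c2ccccc2)[CH2:6]1`, where C8 is bonded to C9. The phenyl group stays on N7 in each product, and the nitro group stays on C8.

So what is open? Which of the two paths has the lower barrier, and by how much? How far have the new bonds come at each transition state? Do they grow evenly?

Follow the substituted carbon at nitrogen path. The reacting atoms at its transition state form a ring of five atoms, and the optimised structure has lengths of 2.28 Å for C9-C6 and 2.68 Å for N7-C8 at the transition state of the substituted carbon at nitrogen path. How far is that in terms of bonding? You need a yardstick for this: by bond order is meant the Wiberg bond order in the IAO basis, at B3LYP-D3(BJ)/def2-SVP. With that yardstick, on average the two forming bonds stand at 16% of their change in bond order at the transition state of the substituted carbon at nitrogen path.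

Now turn to the substituted carbon at carbon path, where the reacting atoms again form a ring of five atoms at the transition state. Here the calculation finds lengths of 2.32 Å for C9-C8 and 2.31 Å for N7-C6 at the transition state of the substituted carbon at carbon path. On this path, on average the two forming bonds stand at 24% of their change in bond order.

How high are these two saddle points? Both paths start from the same two molecules, and that gives you a common zero. Unless something else is named, an energy here is an electronic energy at ωB97M-V/def2-TZVP on geometries from B3LYP-D3(BJ)/def2-SVP in the gas phase and a barrier is counted from the separated molecules. In the calculation, from the substituted carbon at nitrogen path to the substituted carbon at carbon path the barrier in electronic energy above the separated molecules at ωB97M-V/def2-TZVP//B3LYP-D3(BJ)/def2-SVP in the gas phase goes up by 2.3 kcal/mol, from -0.5 kcal/mol to 1.8 kcal/mol. On these barriers, the substituted carbon at nitrogen path is favoured over the substituted carbon at carbon path, of the paths computed.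

Where do the two transition states differ? Start with how evenly the new bonds grow on each path. The synchronicity at the transition state of the substituted carbon at nitrogen path, 0.56, is smaller than that at the transition state of the substituted carbon at carbon path, 0.97.

Stay with the substituted carbon at carbon path for a moment. Which of its new bonds has come further? N7-C6 and C9-C8 are about equally far along at the transition state of the substituted carbon at carbon path.

Where on the way from reactants to products do these saddle points stand? The transition state is early in both paths.

And the products themselves, the two rings you counted a moment ago? The reaction energy in electronic energy between the separate, relaxed molecules of the two sides at ωB97M-V/def2-TZVP//B3LYP-D3(BJ)/def2-SVP in the gas phase on the substituted carbon at nitrogen path, -71.5 kcal/mol, is lower than that on the substituted carbon at carbon path, -68.4 kcal/mol.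

One more comparison remains for you to read beside the gap you have just seen. The barrier in electronic energy above the separated molecules at B3LYP-D3(BJ)/def2-SVP in the gas phase on the substituted carbon at nitrogen path, -5.6 kcal/mol, is lower than that on the substituted carbon at carbon path, -1.5 kcal/mol.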